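`C[C@@H:1]1[CH:8]=[C:5](c2cccc([N+](=O)[O-])c2)[CH2:9][N:2]=[N:4]1`

Two bonds have to be broken in this step, C1-N4 and C9-N2, and no bond between previously unbonded atoms has to be made. The whole change, with labels on the reacting atoms, is `C[C@@H:1]1[CH:8]=[C:5](c2cccc([N+](=O)[O-])c2)[CH2:9][N:2]=[N:4]1>>C/[CH:1]=[CH:8]/[C:5](c1cccc([N+](=O)[O-])c1)=[CH2:9].[N:2]#[N:4]`.

The reactant, `C[C@@H]1C=C(c2cccc([N+](=O)[O-])c2)CN=N1`, is a six-membered ring of four carbon atoms and two nitrogen atoms, in which the two nitrogen atoms are adjacent and joined by a double bond. Its labelled form is `C[C@@H:1]1[CH:8]=[C:5](c2cccc([N+](=O)[O-])c2)[CH2:9][N:2]=[N:4]1`. Going round the ring, N4 is attached to C1, C1 to C8, C8 to C5, C5 to C9, and C9 to N2, which closes the ring back to N4. C1 is a saturated stereogenic carbon bearing a methyl group and one hydrogen. C8 carries one hydrogen. C5 carries a phenyl ring with a nitro group in the meta position. C9 is a methylene carbon standing between C5 and N2.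

In the same step, C1-C8 rises to a double bond, C5-C9 rises to a double bond, C8-C5 drops to a single bond, and N2-N4 rises to a triple bond. N2 and N4 leave as dinitrogen, `N#N`. What remains is the open-chain diene `C=C(/C=C/C)c1cccc([N+](=O)[O-])c1`, labelled `C/[CH:1]=[CH:8]/[C:5](c1cccc([N+](=O)[O-])c1)=[CH2:9]`. The methyl group stays on C1, now a doubly bonded carbon with one hydrogen, and C8 keeps its hydrogen. The substituted phenyl ring stays on C5, an inner carbon of the diene, and C9 becomes its terminal methylene end. C1 is no longer a stereogenic centre. The product is drawn with the methyl group and C5 on opposite sides of the double bond between C1 and C8, the (E) form.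

A card of this reaction's class is counted over 36 reactions that we have computed ourselves, each with a path that joins its two ends; each is, as drawn, a retro-Diels-Alder loss of dinitrogen from a 3,6-dihydropyridazine to a diene; all of them are computed here along the path that forms the new stereogenic double bond in the (E) form, start from a 3,6-dihydropyridazine with groups beside nitrogen and on the double bond, and vary in the group on a double-bond carbon of 3,6-dihydropyridazine, with a fixed methyl group on the saturated ring carbon on the far side of the double bond; the card was counted without this reaction, of which the same holds. The level is ωB97M-V/def2-TZVP//B3LYP-D3(BJ)/def2-SVP in the gas phase, the energies are electronic, and a barrier counts from the minimum at the reactant end of the path. On the card the middle eight tenths of the barriers run from 11.6 kcal/mol to 12.9 kcal/mol, around a median of 12.3 kcal/mol: that median is the estimate for this reaction. How far such an estimate carries, the members show: left out in turn and given the median of the others, they are missed by 0.5 kcal/mol on the mean; for 97% of them the estimate lies within two kcal/mol. Computed for this reaction itself, the barrier is 12.0 kcal/mol. That lies inside the span of the card's middle eight tenths. The estimate missed by 0.3 kcal/mol, too high; that is about as large as the card's mean error of 0.5 kcal/mol. At the saddle point, C1-N4: between 1.84 Å and 1.90 Å in eight of ten of the card's reactions, 1.88 Å in their median, which is the estimate, 1.89 Å in the calculation, 0.01 Å apart; C9-N2: between 1.74 Å and 1.81 Å in eight of ten of the card's reactions, 1.78 Å in their median, which is the estimate, 1.76 Å in the calculation, 0.02 Å apart. By how far its bonds have changed, this is an early transition state.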